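`CCOC(=O)[C:8]1=[C:5](C)[CH2:2][N:4]=[N:3][CH2:7]1>>CCOC(=O)[C:8]([C:5](C)=[CH2:2])=[CH2:7].[N:4]#[N:3]`

`CC(=O)N(C)[C:8]1=[C:5](C)[CH2:2][N:4]=[N:3][CH2:7]1>>CC(=O)N(C)[C:8]([C:5](C)=[CH2:2])=[CH2:7].[N:4]#[N:3]`

One class holds both reactions shown: taken from left to right as drawn, either one is a retro-Diels-Alder loss of dinitrogen from a 3,6-dihydropyridazine to a diene.

The ethoxycarbonyl member and the acetyl(methyl)amino member share one six-membered ring on the left-hand side, made up of C2, N4, N3, C7, C8 and C5, with double bonds drawn at N3-N4 and C5-C8. The right-hand side of each reaction holds two molecules: an open-chain diene, with C2 and C7 as its methylene ends, and dinitrogen, made up of N3 and N4. In both reactions C2-N4 breaks and C7-N3 breaks, and no new pair of atoms is joined. N3-N4 rises to a triple bond, C2-C5 rises to a double bond, C8-C7 rises to a double bond, and C5-C8 drops to a single bond. The one group changed stands on C8: the ethoxycarbonyl member carries an ethoxycarbonyl group, bonded through its carbonyl carbon, and the acetyl(methyl)amino member carries an acetyl(methyl)amino group, bonded through its nitrogen. On the left-hand side this group sits on a ring atom whose bonds change, next to C5 and C7. On the right-hand side it sits on the same atom, now an inner carbon of the diene.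

What is compared throughout is the electronic reaction energy in the gas phase; one definition serves both members: right-hand side less left-hand side, taken between the separate, relaxed molecules of the two sides; the four numbers rest on the structures optimised at B3LYP-D3(BJ)/def2-SVP; which member has the lower, that is the more negative, reaction energy is said only for differences above 1.0 kcal/mol.

At M06-2X/def2-TZVP, -33.1 kcal/mol is computed as the reaction energy of the ethoxycarbonyl member, -36.9 kcal/mol as that of the acetyl(methyl)amino member: a difference of 3.8 kcal/mol, and the acetyl(methyl)amino member lies lower.

The reaction energies at ωB97M-V/def2-TZVP are -31.8 kcal/mol (the ethoxycarbonyl member) and -35.8 kcal/mol (the acetyl(methyl)amino member); the acetyl(methyl)amino member's reaction energy is the lower of the two, by 4.0 kcal/mol.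

Run the acetyl(methyl)amino member's reaction forwards and the ethoxycarbonyl member's backwards, on paper: the energy of that exchange is the acetyl(methyl)amino member's reaction energy less the ethoxycarbonyl member's.

The shifts from M06-2X/def2-TZVP to ωB97M-V/def2-TZVP are +1.3 kcal/mol (the ethoxycarbonyl member) and +1.1 kcal/mol (the acetyl(methyl)amino member); with its sign, the difference is -3.8 kcal/mol before and -4.0 kcal/mol after the change, 0.2 kcal/mol apart.

From 253 reactions of this class 315 pairs were formed and counted: by size, reaction energies shift by 1.2 kcal/mol in the median and differences change by 0.3 kcal/mol; eight in ten differences change by no more than 0.6 kcal/mol; 227 pairs can be ranked at M06-2X/def2-TZVP, and at ωB97M-V/def2-TZVP the ranking is unchanged in 211, reversed in none and lost, as too close, in 16; this pair is one of the pairs counted for the class.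

For a pair of the class that was not counted, the difference at M06-2X/def2-TZVP is kept as the estimate at ωB97M-V/def2-TZVP, with 0.6 kcal/mol either way covering eight cases out of ten; the lower member stays the lower in 211 of 227 pairs that can be ranked; single reaction energies are shifted at least twice as much, 1.2 kcal/mol against 0.3 kcal/mol in the median; the 0.6 kcal/mol reflects how the differences scatter, not how accurate either level is.

This pair: a change of 0.2 kcal/mol in the difference, within the 0.6 kcal/mol that covers eight pairs in ten; and the acetyl(methyl)amino member keeps the lower reaction energy from M06-2X/def2-TZVP to ωB97M-V/def2-TZVP.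

How often such an estimate holds was counted on some computed cases of the class; for further cases it may hold less often.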